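`[H]/N=[C:4](\N=C)[C:8](=[O:6])[CH:1](C)C`

The bonds to make and break, named by their labels, sit on C1, C4, C8 and O6 of `[H]/N=[C:4](\N=C)[C:8](=[O:6])[CH:1](C)C>>[O+:6]#[C-:8].[H]/N=[C:4](\N=C)[CH:1](C)C`. The bonds that change in this step: a carbon-carbon bond forms, two carbon-carbon bonds break and a carbon-oxygen double bond becomes a triple bond; the members of its class, steps that start from one molecule, drawn from two public data sets and recomputed here, share this pattern. Of a structure only the changing bonds, and which of them have an atom in common, decide on membership; 10 non-hydrogen atoms is the largest member's size. The starting material is one open-chain molecule, a ketone whose carbonyl carbon C8 stands between two carbons, C4 and C1. C8 carries O6 through a double bond. C4 is an imine carbon: it has a double bond to a nitrogen bearing a hydrogen, and a single bond to a second nitrogen, which is itself double-bonded to a terminal methylene group. C1 bears one hydrogen and two methyl groups. C1-C8 breaks and C8-C4 breaks, which takes the carbonyl carbon out of the chain, and C1-C4 forms between the two carbons that flanked it. C8-O6 becomes a triple bond. At the saddle point three of the four labelled atoms form a ring, and the other one lies outside it. The products are two molecules. One is carbon monoxide, drawn with a negative charge on C8 and a positive charge on O6, and C8 now bears O6 alone. In the other, C4 bears C1 directly, through the new bond of the step. In this class one molecule passes through the saddle point; level, geometries and harmonic frequencies: B3LYP-D3(BJ)/def2-SVP, gas phase; both barriers count from the minimum at the reactant end of the path. Vibrations keep half a quantum each even at absolute zero: the zero-point energy; its change on the way to the saddle point goes into the barrier. In electronic energy the barrier is 80.1 kcal/mol, with zero-point energy 76.2 kcal/mol: this step's correction comes to -3.9 kcal/mol. The class is counted over 36 steps: their median correction is -3.2 kcal/mol, and four in five of them fall between -4.1 kcal/mol and -2.7 kcal/mol; the step told here lies inside that range. On a further step of the class take 3.2 kcal/mol off the electronic barrier and keep a margin of 0.9 kcal/mol: that held in at least four of five counted steps. Here: 76.9 kcal/mol with the median correction, 76.2 kcal/mol by the calculation: 0.7 kcal/mol apart, inside the margin.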